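Two bonds are at issue in `CC[C:1](=O)[O:9]/[C:4](C)=[N:6]/CC(C)C>>CC[C:1](=O)[N:6](CC(C)C)[C:4](C)=[O:9]`: N6-C1 forms and O9-C1 breaks. As drawn, from left to right, this step is a Mumm rearrangement. The drawing deserves a slow reading. In the reactant, O9 bridges C1 and C4. C1 is the carbonyl carbon of the propanoyl group, and C4 carries a methyl group and a double bond to N6, which bears the isobutyl group. In the product, N6 is bound to three carbons: C1, C4 and the first carbon of the isobutyl group. O9 is now bound to C4 alone, so the propanoyl group has moved from O9 to N6. C4-N6 drops to a single bond, and C4-O9 rises to a double bond.

All of this is bookkeeping, and a careful reader wants to know what it costs. How high is the barrier? How much energy separates the two ends of the step? And what does a second level of theory say of the same structures? The saddle point and the minima on both sides were optimised at B3LYP-D3(BJ)/def2-SVP, and each further level is a single point on those structures.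

Here the level is B3LYP-D3(BJ)/def2-SVP in the gas phase, energies are told in electronic energy and a barrier is measured from the reactant at its lowest located minimum, save where something else is named. For the climb to the saddle point, the calculation arrives at a barrier of 18.1 kcal/mol above the reactant at its lowest located minimum, in electronic energy at B3LYP-D3(BJ)/def2-SVP in the gas phase. Does that figure belong to this level alone? The same structures carry a barrier of 17.9 kcal/mol above the reactant at its lowest located minimum, in electronic energy at B3LYP-D3(BJ)/def2-TZVP//B3LYP-D3(BJ)/def2-SVP in the gas phase. A further single point yields a barrier of 21.6 kcal/mol above the reactant at its lowest located minimum, in electronic energy at M06-2X/6-311+G(d,p)//B3LYP-D3(BJ)/def2-SVP in the gas phase. The remaining one brings a barrier of 22.7 kcal/mol above the reactant at its lowest located minimum, in electronic energy at M06-2X/6-31G(d)//B3LYP-D3(BJ)/def2-SVP in the gas phase.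

Now the two ends of the step, with the same question put to them. The optimised minima give a -17.4 kcal/mol reaction energy between the reactant and the product, each at its lowest located minimum, in electronic energy at B3LYP-D3(BJ)/def2-SVP in the gas phase. Next in the same order of levels comes a -15.2 kcal/mol reaction energy between the reactant and the product, each at its lowest located minimum, in electronic energy at B3LYP-D3(BJ)/def2-TZVP//B3LYP-D3(BJ)/def2-SVP in the gas phase. The third value is a -15.8 kcal/mol reaction energy between the reactant and the product, each at its lowest located minimum, in electronic energy at M06-2X/6-311+G(d,p)//B3LYP-D3(BJ)/def2-SVP in the gas phase. The fourth is a -15.0 kcal/mol reaction energy between the reactant and the product, each at its lowest located minimum, in electronic energy at M06-2X/6-31G(d)//B3LYP-D3(BJ)/def2-SVP in the gas phase.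

What remains to be known is the size of each difference in the barrier, taken against the level at which the structures were optimised. The levels come in the same order as before. For the second level, in electronic energy in the gas phase, the change from B3LYP-D3(BJ)/def2-SVP to B3LYP-D3(BJ)/def2-TZVP//B3LYP-D3(BJ)/def2-SVP moves the barrier, counted from the reactant at its lowest located minimum, by 0.2 kcal/mol: the two values count as about the same. For the third, in electronic energy in the gas phase, the change from B3LYP-D3(BJ)/def2-SVP to M06-2X/6-311+G(d,p)//B3LYP-D3(BJ)/def2-SVP raises the barrier, counted from the reactant at its lowest located minimum, by 3.5 kcal/mol. For the fourth, in electronic energy in the gas phase, the change from B3LYP-D3(BJ)/def2-SVP to M06-2X/6-31G(d)//B3LYP-D3(BJ)/def2-SVP raises the barrier, counted from the reactant at its lowest located minimum, by 4.6 kcal/mol.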